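Student: When someone quotes the barrier of this cycloaddition, which number do they mean?

Tutor: Let us look at the two molecules before any number. In `CC(=O)/[CH:3]=[N+:2](/C)[O-:6]` the carbon C3 carries an acetyl group, N2 carries a methyl group and the formal positive charge, and O6 carries the formal negative charge. In `FC(F)(F)[C:9]#[CH:8]` the carbon C9 bears the trifluoromethyl group, while C8 has only a hydrogen. C3-C9 forms and O6-C8 forms, and the ring of `CC(=O)[C@H]1C(C(F)(F)F)=CON1C` closes. The reacting atoms form a ring of five atoms at the saddle point, with the acetyl carbonyl group s-trans to the C3-N2 bond.

From the structures alone, the forecaster reasoned that two pi bonds are traded for two sigma bonds, so the step should release a good deal of energy. It thought the ring double bond kept in the product and the loss of a supposedly strong alkyne pi bond would trim that gain somewhat, but that premise is mistaken, since addition to an alkyne normally releases more energy than addition to an alkene. For the climb, the forecaster argued that the trifluoromethyl group would make the alkyne a good partner for the nitrone. It expected the acetyl group to dull the nitrone and the surroundings of C9 to add some cost.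

Now a convention is needed: barriers are counted from the separated molecules; unless something else is named they are given in electronic energy, in the gas phase, at ωB97M-V/def2-TZVP//B3LYP-D3(BJ)/def2-SVP. On that footing the saddle point has a barrier of 8.9 kcal/mol in electronic energy above the separated molecules at ωB97M-V/def2-TZVP//B3LYP-D3(BJ)/def2-SVP in the gas phase. The blind forecast of 13.0 kcal/mol for the barrier in electronic energy above the separated molecules at ωB97M-V/def2-TZVP//B3LYP-D3(BJ)/def2-SVP in the gas phase came out 4.1 kcal/mol too high. As for the energy of the whole step, the blind forecast of -40.0 kcal/mol for the reaction energy in electronic energy between the separate, relaxed molecules of the two sides at ωB97M-V/def2-TZVP//B3LYP-D3(BJ)/def2-SVP in the gas phase came out 15.8 kcal/mol too high.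

Next we change the kind of energy. With vibrations at rest included, going from electronic energy to electronic energy with zero-point energy at B3LYP-D3(BJ)/def2-SVP in the gas phase moves the barrier, counted from the separated molecules, by 0.8 kcal/mol, which counts as about the same. The enthalpy of activation is the enthalpy of the saddle point minus that of the starting point, thermal contributions included. For it, going from electronic energy to enthalpy at B3LYP-D3(BJ)/def2-SVP in the gas phase moves the barrier, counted from the separated molecules, by 0.5 kcal/mol, which counts as about the same. The free energy is another matter: going from electronic energy to free energy (harmonic, 1 atm) at B3LYP-D3(BJ)/def2-SVP in the gas phase raises the barrier, counted from the separated molecules, by 12.7 kcal/mol. Changing the standard state, the calculation gives a barrier of 19.7 kcal/mol in free energy (harmonic, 1 M) above the separated molecules at ωB97M-V/def2-TZVP//B3LYP-D3(BJ)/def2-SVP in the gas phase.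

Finally the starting point of the count. The two partners can form a complex, and from there one finds a barrier of 14.7 kcal/mol in electronic energy above the complex of the two partners at ωB97M-V/def2-TZVP//B3LYP-D3(BJ)/def2-SVP in the gas phase.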